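`COB(OC)/[CH:1]=[CH:3]/[CH:7]=[CH2:5].N#C[C:6]#[CH:2]>>COB(OC)[C@@H:1]1[CH:3]=[CH:7][CH2:5][C:6](C#N)=[CH:2]1`

`C[Si](C)(C)/[CH:1]=[CH:3]/[CH:7]=[CH2:5].N#C[C:6]#[CH:2]>>C[Si](C)(C)[C@H:1]1[CH:3]=[CH:7][CH2:5][C:6](C#N)=[CH:2]1`

The pair shown is made of two reactions of a single class: each time, from left to right as drawn, a Diels-Alder reaction with an alkyne as the dienophile.

Both the dimethoxyboryl member and the trimethylsilyl member have the same alkyne on the left-hand side, with a cyano group on C6 and a hydrogen on C2. The second molecule on the left-hand side of each member is an open chain of four carbons, C1, C3, C7 and C5, drawn with double bonds at C3-C1 and C5-C7 and with a methylene end at C5. The right-hand side of each member is one molecule, built on a six-membered ring of C1, C3, C7, C5, C6 and C2. Two bonds are new there: C5-C6 and C1-C2. No bond between two atoms is gone outright. C3-C1 drops to a single bond, and C5-C7 drops to a single bond. C7-C3 rises to a double bond. C6-C2 drops from a triple to a double bond. The one group that is changed stands on C1: in the dimethoxyboryl member a boron atom bearing two methoxy groups is attached there, in the trimethylsilyl member a silicon atom bearing three methyl groups. On both sides that group sits directly on C1, an atom whose bonds change: on the left-hand side at one end of the chain, on the right-hand side on a ring atom bonded to C2 and C3.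

One definition serves both members: right-hand side less left-hand side, taken between the separate, relaxed molecules of the two sides; the same structures, those optimised at B3LYP-D3(BJ)/def2-SVP, are used at both levels; neither the kind of energy nor the medium changes: each number is an electronic reaction energy in the gas phase; which member has the lower, that is the more negative, reaction energy is said only for differences above 1.0 kcal/mol.

The dimethoxyboryl member has a reaction energy of -65.1 kcal/mol at B3LYP-D3(BJ)/def2-SVP, the trimethylsilyl member one of -69.7 kcal/mol: the trimethylsilyl member is lower in reaction energy by 4.6 kcal/mol.

The reaction energies at B3LYP-D3(BJ)/def2-TZVP are -58.2 kcal/mol (the dimethoxyboryl member) and -63.1 kcal/mol (the trimethylsilyl member); the two differ by 4.9 kcal/mol, with the trimethylsilyl member the lower.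

The difference, the trimethylsilyl member's reaction energy less the dimethoxyboryl member's, is itself a reaction energy: that of a formal exchange, the trimethylsilyl member's reaction run forwards and the dimethoxyboryl member's run backwards.

Between B3LYP-D3(BJ)/def2-SVP and B3LYP-D3(BJ)/def2-TZVP the shifts in reaction energy are +6.9 kcal/mol for the dimethoxyboryl member, +6.6 kcal/mol for the trimethylsilyl member; that takes the difference from -4.6 kcal/mol to -4.9 kcal/mol: a change of 0.3 kcal/mol.

The count for this class covers 112 pairs built from 157 reactions: a reaction energy shifts by 5.9 kcal/mol in the median, a difference by 0.3 kcal/mol (sizes only); eight in ten differences change by 0.6 kcal/mol at most; for the 92 pairs that can be ranked at B3LYP-D3(BJ)/def2-SVP, the ranking at B3LYP-D3(BJ)/def2-TZVP is the same in 88, reversed in none and too close to call in 4; the pairs counted for the class include this pair.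

On a further pair from this class, the difference at B3LYP-D3(BJ)/def2-SVP serves as the estimate at B3LYP-D3(BJ)/def2-TZVP, to within 0.6 kcal/mol eight times out of ten; of the 92 ranked pairs the ranking survives in 88; a difference changes by 0.3 kcal/mol in the median, a reaction energy on its own shifts by 5.9 kcal/mol: at least twice as much; what is measured is the change of level, not the error of either level.

This pair: a change of 0.3 kcal/mol in the difference, within the 0.6 kcal/mol that covers eight pairs in ten; the trimethylsilyl member stays the lower member, at B3LYP-D3(BJ)/def2-SVP and at B3LYP-D3(BJ)/def2-TZVP.

How often such an estimate holds was counted on some computed cases of the class; for further cases it may hold less often.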